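The question is how high the barrier is and how long the two changing bonds are at the transition state of the step `c1cc(ccc1C(C)(C)C)CNC(=O)c1n(nc([c:6]1[Cl:5])[C@@H](C(F)(F)F)F)C.C[S-:3]>>CC(C)(c1ccc(CNC(=O)c2[c:6](c([C@H](F)C(F)(F)F)nn2C)[S:3]C)cc1)C.[Cl-:5]`.

The forecaster thought that C6 was a poor site for attack by an anion. It reasoned that this ring carbon drew only moderate help from its two neighbours, the carboxamide group and the fluoroalkyl group. The forecaster expected no deep addition intermediate, and it expected one transition state in which sulfur arrived as chloride began to leave. It judged that transition state to be fairly central, because it mistakenly took sulfur and chlorine to be alike as anionic leaving groups, though chloride is a much better leaving group than a thiolate. On that picture, C6-S3 should be stretched somewhat beyond a normal single bond. C6-Cl5 should be clearly stretched beyond its length in the reactant. The forecaster assumed that the amide hydrogen or the fluoroalkyl hydrogen stabilised the thiolate in the reactants. It expected part of that stabilisation to be lost when sulfur moved over the ring carbon, and that loss should raise the barrier. The forecaster concluded that this loss and the weakly helped ring position would both add to the barrier.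

As drawn, the step is an attack by an anionic nucleophile on an aromatic carbon that bears a halogen.

In the drawing, C6 belongs to a five-membered ring that holds two adjacent nitrogens, and it carries Cl5 in the reactant. The ring carbon on one side of C6 carries the carboxamide group, and the ring carbon on the other side carries the fluoroalkyl group. The methanethiolate brings S3 with a formal negative charge. The C6-S3 bond forms and the C6-Cl5 bond breaks, so the product has S3 and its methyl group on C6, and chlorine appears as chloride.

Energies come next. The neural network potential OrbMol v2 produced the coordinates and energies. Values are gas-phase electronic energy, measured from the two partners' complex. The whole step carries a -32.3 kcal/mol reaction energy, from one end of the path to the other, the products lying together as one complex. The climb comes out as a barrier of 23.1 kcal/mol. The blind forecast of 28.0 kcal/mol for the barrier turned out 4.9 kcal/mol too high. The start is one located arrangement of the partners, in one conformer, which need not be the lowest.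

How far have the two bonds changed? GFN2-xTB yielded the Wiberg bond orders and the charges. The saddle point shows C6-S3 with a bond order of 0.42 in the transition state and C6-Cl5 with a bond order of 0.88.

Now the lengths. The breaking bond appears as C6-Cl5 measuring 1.71 Å at the reactant end of the path, and next comes C6-Cl5 measuring 1.81 Å in the transition state. The guess of 2.12 Å for C6-Cl5 proved 0.31 Å too long. On the forming side, the computation shows C6-S3 of length 1.76 Å at the end of the path, beside C6-S3 measuring 2.31 Å at the saddle. The guess of 2.27 Å for C6-S3 lay 0.04 Å too short. The potential aims to copy ωB97M-V in def2-TZVPD. The energy of the saddle point was lowered by three tenths of a kcal/mol, to match DFT on steps of this kind.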